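`C[N:2]=[N+:8]=[N-:4].CC[C:3](C)=[CH2:5]>>CC[C@:3]1(C)[N:4]=[N:8][N:2](C)[CH2:5]1`

`C=C[N:2]=[N+:8]=[N-:4].CC[C:3](C)=[CH2:5]>>C=C[N:2]1[N:8]=[N:4][C@:3](C)(CC)[CH2:5]1`

The pair shown is made of two reactions of a single class: each time, from left to right as drawn, a 1,3-dipolar cycloaddition of an azide to an alkene.

The methyl member and the vinyl member share their alkene on the left-hand side: C3 bears a methyl and an ethyl group and is joined by a double bond to C5, a methylene end. The other molecule on the left-hand side of each member is an azide, a chain of the three nitrogen atoms N2, N8 and N4, with a formal positive charge on N8 and a formal negative charge on N4. The right-hand side of each member holds one molecule, a ring of five atoms in the sequence N2, N8, N4, C3, C5, in which the formal charges are gone. This right-hand side has two bonds that the left-hand side lacks: N2-C5 forms and N4-C3 forms, and these close the ring. C5-C3 drops to a single bond, and N2-N8 drops to a single bond. The one group that is changed is the substituent on N2: a methyl group in the methyl member, a vinyl group in the vinyl member. On each side this group is bonded directly to N2, an atom whose bonds change, and on the right-hand side N2 is a ring atom.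

Reaction energies are ranked with their signs, the more negative being the lower, and not ranked at 1.0 kcal/mol or less apart; structures are not part of the comparison: reactants and products are the gas-phase ones in both media; both reaction energies are defined alike: the difference between the separate, relaxed molecules of the two sides, with the left-hand side subtracted; the level B3LYP-D3(BJ)/def2-SVP and electronic energy are common to the four reaction energies.

In the gas phase the methyl member shows a reaction energy of -29.7 kcal/mol, the vinyl member one of -32.3 kcal/mol; the two differ by 2.6 kcal/mol, with the vinyl member the lower.

For the reaction energy in a conductor-like polarizable continuum model of acetonitrile the calculation returns -31.2 kcal/mol for the methyl member and -34.3 kcal/mol for the vinyl member; the vinyl member's reaction energy is the lower of the two, by 3.1 kcal/mol.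

The difference, the vinyl member's reaction energy less the methyl member's, is what a formal exchange would cost or give: the vinyl member's reaction forwards together with the methyl member's backwards.

From the gas phase to the conductor-like model of acetonitrile, -1.5 kcal/mol is the shift of the methyl member's reaction energy and -2.0 kcal/mol that of the vinyl member's; the difference between the two changes by 0.5 kcal/mol, from -2.6 kcal/mol to -3.1 kcal/mol.

For this class the count runs over 837 pairs, which draw on 758 reactions: one reaction energy shifts by 1.0 kcal/mol and a pair's difference by 0.5 kcal/mol (median sizes); in eight pairs out of ten the difference changes by 1.3 kcal/mol at most; ranking is possible in the gas phase for 574 pairs: in the conductor-like model of acetonitrile the ranking comes out the same in 505, opposite in 8, too close to call in 61; this pair was itself counted for the class.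

If a further pair from the class is to be judged, the difference in the gas phase serves as the estimate in the conductor-like model of acetonitrile, to within 1.3 kcal/mol eight times out of ten; the lower member stays the lower in 505 of 574 pairs that can be ranked; for a single reaction energy the median shift is 1.0 kcal/mol: at least twice a difference's 0.5 kcal/mol; the accuracy of the continuum model is not what these counts test.

This pair's own difference changes by 0.5 kcal/mol between the two settings, within the rule's 1.3 kcal/mol; in the gas phase as in the conductor-like model of acetonitrile, the lower reaction energy belongs to the vinyl member.

How often such an estimate holds was counted on some computed cases of the class; for further cases it may hold less often.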